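How high is the barrier of the step `Cl/[CH:7]=[CH:3]/[CH:9]=[O:4].CO[C:8]1=[CH:1]CCCC1>>CO[C@:8]12CCCC[C@H:1]1[C@H:7](Cl)[CH:3]=[CH:9][O:4]2`, and how does the number depend on the kind of energy and on the starting point of the count?

C7 carries the chlorine and is bonded to C3, and C3 is bonded to the aldehyde carbon C9, which holds O4. C8 carries the methoxy group, and C1 next to it carries one hydrogen; both belong to a six-membered ring and are joined by its double bond. Two bonds form, C7-C1 and O4-C8. C3-C9 rises to a double bond. C7-C3 drops to a single bond, C9-O4 drops to a single bond and C1-C8 drops to a single bond. The new ring holds C1, C7, C3, C9, O4 and C8, and C8 ends up bearing both the methoxy group and O4.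

The step drawn here, read from left to right, is a hetero-Diels-Alder reaction of a heterodiene with an alkene. The group on the reacting carbon of the ring sits under the diene's two inner atoms, and the ring that holds the reacting double bond points away from them.

The forecaster reasoned that the chlorine-bearing aldehyde was the electron-poor partner and that the methoxy-bearing alkene was the electron-rich one. Such a polar match should lower the barrier. The forecaster expected the quaternary centre at C8 to raise the barrier and to reduce the energy gained. The forecaster argued that a carbonyl pi bond given up for a carbon-oxygen single bond should pay less than a pure carbon-carbon case. The forecaster judged the barrier by balancing the polar match against that quaternary centre.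

For the numbers, what follows is electronic energy at ωB97M-V/def2-TZVP on geometries from B3LYP-D3(BJ)/def2-SVP in the gas phase, with each barrier counted from the separated molecules, wherever nothing else is named. In the calculation the step has a barrier that comes to 18.3 kcal/mol above the separated molecules, in electronic energy at ωB97M-V/def2-TZVP//B3LYP-D3(BJ)/def2-SVP in the gas phase. The blind forecast of 24.0 kcal/mol for the barrier in electronic energy above the separated molecules at ωB97M-V/def2-TZVP//B3LYP-D3(BJ)/def2-SVP in the gas phase proved 5.7 kcal/mol too high.

The next term is zero-point energy, and the step then has a barrier that comes to 20.0 kcal/mol above the separated molecules, in electronic energy with zero-point energy at ωB97M-V/def2-TZVP//B3LYP-D3(BJ)/def2-SVP in the gas phase. Next comes a barrier that comes to 19.3 kcal/mol above the separated molecules, in enthalpy at ωB97M-V/def2-TZVP//B3LYP-D3(BJ)/def2-SVP in the gas phase. Free energy brings a barrier that comes to 33.5 kcal/mol above the separated molecules, in free energy (harmonic, 1 atm) at ωB97M-V/def2-TZVP//B3LYP-D3(BJ)/def2-SVP in the gas phase. The treatment of low modes yields a barrier that comes to 34.0 kcal/mol above the separated molecules, in free energy (low modes after Grimme, 1 atm) at ωB97M-V/def2-TZVP//B3LYP-D3(BJ)/def2-SVP in the gas phase.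

The standard state of a free energy for dissolved molecules is the reference concentration at which each species is counted, a molar concentration instead of a gas at atmospheric pressure. The harmonic treatment then gives a barrier that comes to 31.6 kcal/mol above the separated molecules, in free energy (harmonic, 1 M) at ωB97M-V/def2-TZVP//B3LYP-D3(BJ)/def2-SVP in the gas phase. The low-mode treatment gives a barrier that comes to 32.2 kcal/mol above the separated molecules, in free energy (low modes after Grimme, 1 M) at ωB97M-V/def2-TZVP//B3LYP-D3(BJ)/def2-SVP in the gas phase.

All of these count from the separated molecules. The two partners also form a complex, and that complex is a second starting point. The step then has a barrier that comes to 19.6 kcal/mol above the complex of the two partners, in electronic energy at ωB97M-V/def2-TZVP//B3LYP-D3(BJ)/def2-SVP in the gas phase. Its free-energy counterpart is a barrier that comes to 23.3 kcal/mol above the complex of the two partners, in free energy (harmonic, 1 atm) at ωB97M-V/def2-TZVP//B3LYP-D3(BJ)/def2-SVP in the gas phase.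

What remains is where the step leads. The path has a reaction energy that comes to -33.6 kcal/mol between the minima at the two ends of the path, in electronic energy at ωB97M-V/def2-TZVP//B3LYP-D3(BJ)/def2-SVP in the gas phase. The path also has a reaction energy that comes to -28.8 kcal/mol between the minima at the two ends of the path, in electronic energy at B3LYP-D3(BJ)/def2-SVP in the gas phase. The two sides show a reaction energy that comes to -35.7 kcal/mol between the separate, relaxed molecules of the two sides, in electronic energy at ωB97M-V/def2-TZVP//B3LYP-D3(BJ)/def2-SVP in the gas phase. The blind forecast of -22.0 kcal/mol for the reaction energy in electronic energy between the separate, relaxed molecules of the two sides at ωB97M-V/def2-TZVP//B3LYP-D3(BJ)/def2-SVP in the gas phase proved 13.7 kcal/mol too high.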